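Bonds to make and break in `CC(C)(C)OC(=O)[CH:9]=[CH2:5].C[C:7](=[O:4])[O:10][OH:2]>>CC(C)(C)OC(=O)[C@H:9]1[CH2:5][O:2]1.C[C:7]([OH:4])=[O:10]`: C5-O2, C9-O2 and H2-O4 form, while O2-H2 and O2-O10 break.

The step drawn here, read from left to right, is an epoxidation of an alkene by a peracid (the Prilezhaev reaction).

Reading the drawing for my own sake: O2 starts on the peracid, bonded to H2 and O10, and ends up bridging C5 and C9 in a three-membered ring, with the ester group on C9. H2 ends up on O4. Around C7, O10-C7 rises to a double bond and C7-O4 drops to a single bond. C5-C9 drops to a single bond too.

The saddle point and the minima on both sides were optimised at B3LYP-D3(BJ)/def2-SVP. In the transition state, the ester carbonyl group is s-trans to the reacting double bond beside it. Every other level here is a single point on those same structures.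

Open questions for these notes: how high is the barrier at each level, what is the reaction energy at each level, and how far does each level sit from the level of the geometry?

One convention to fix: what follows is electronic energy at B3LYP-D3(BJ)/def2-SVP in the gas phase, with each barrier counted from the separated molecules, wherever nothing else is named.

The geometry's own level comes first, with a barrier that comes to 12.7 kcal/mol in electronic energy above the separated molecules at B3LYP-D3(BJ)/def2-SVP in the gas phase. For the whole step the calculation has a reaction energy that comes to -44.1 kcal/mol in electronic energy between the separate, relaxed molecules of the two sides at B3LYP-D3(BJ)/def2-SVP in the gas phase.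

Now keep the functional and swap the basis set, which brings a barrier that comes to 11.3 kcal/mol in electronic energy above the separated molecules at B3LYP-D3(BJ)/6-31G(d)//B3LYP-D3(BJ)/def2-SVP in the gas phase. The same structures carry a reaction energy that comes to -42.6 kcal/mol in electronic energy between the separate, relaxed molecules of the two sides at B3LYP-D3(BJ)/6-31G(d)//B3LYP-D3(BJ)/def2-SVP in the gas phase. With B3LYP-D3(BJ)/def2-SVP as the reference, B3LYP-D3(BJ)/6-31G(d)//B3LYP-D3(BJ)/def2-SVP gives a barrier, counted from the separated molecules, that is 1.4 kcal/mol lower, in electronic energy in the gas phase.

Next come a different functional and a different basis set, and the step shows a barrier that comes to 19.1 kcal/mol in electronic energy above the separated molecules at PBE0-D3(BJ)/def2-TZVP//B3LYP-D3(BJ)/def2-SVP in the gas phase. Over the whole step this single point carries a reaction energy that comes to -47.4 kcal/mol in electronic energy between the separate, relaxed molecules of the two sides at PBE0-D3(BJ)/def2-TZVP//B3LYP-D3(BJ)/def2-SVP in the gas phase. With B3LYP-D3(BJ)/def2-SVP as the reference, PBE0-D3(BJ)/def2-TZVP//B3LYP-D3(BJ)/def2-SVP gives a barrier, counted from the separated molecules, that is 6.4 kcal/mol higher, in electronic energy in the gas phase.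

That basis set stays for the next two levels. The one I take up now has a barrier that comes to 26.2 kcal/mol in electronic energy above the separated molecules at ωB97X-D/def2-TZVP//B3LYP-D3(BJ)/def2-SVP in the gas phase. Its single point on the two sides has a reaction energy that comes to -47.5 kcal/mol in electronic energy between the separate, relaxed molecules of the two sides at ωB97X-D/def2-TZVP//B3LYP-D3(BJ)/def2-SVP in the gas phase. With B3LYP-D3(BJ)/def2-SVP as the reference, ωB97X-D/def2-TZVP//B3LYP-D3(BJ)/def2-SVP gives a barrier, counted from the separated molecules, that is 13.5 kcal/mol higher, in electronic energy in the gas phase.

Keeping the basis set once more, the other one in this pair shows a barrier that comes to 26.4 kcal/mol in electronic energy above the separated molecules at ωB97M-V/def2-TZVP//B3LYP-D3(BJ)/def2-SVP in the gas phase. For the whole step that brings a reaction energy that comes to -46.3 kcal/mol in electronic energy between the separate, relaxed molecules of the two sides at ωB97M-V/def2-TZVP//B3LYP-D3(BJ)/def2-SVP in the gas phase. With B3LYP-D3(BJ)/def2-SVP as the reference, ωB97M-V/def2-TZVP//B3LYP-D3(BJ)/def2-SVP gives a barrier, counted from the separated molecules, that is 13.7 kcal/mol higher, in electronic energy in the gas phase.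

One level remains, with its own functional and its own basis set, and it has a barrier that comes to 27.7 kcal/mol in electronic energy above the separated molecules at M06-2X/6-311+G(d,p)//B3LYP-D3(BJ)/def2-SVP in the gas phase. Across the whole step it has a reaction energy that comes to -51.7 kcal/mol in electronic energy between the separate, relaxed molecules of the two sides at M06-2X/6-311+G(d,p)//B3LYP-D3(BJ)/def2-SVP in the gas phase. With B3LYP-D3(BJ)/def2-SVP as the reference, M06-2X/6-311+G(d,p)//B3LYP-D3(BJ)/def2-SVP gives a barrier, counted from the separated molecules, that is 15.0 kcal/mol higher, in electronic energy in the gas phase.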